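`C[C:6]1=[CH:1][C:4](=O)[C@:2]1(C)C(F)(F)F`

A: Start with the drawing. C2 is a saturated ring carbon, and it carries a methyl group and a trifluoromethyl group. C4 next to it is the carbonyl carbon. C1 bears one hydrogen, and C6 carries a second methyl group.

B: And the ring?

A: The ring of the drawn reactant has four atoms. C6 and C1 share its carbon-carbon double bond, and C2 closes it by joining both C4 and C6.

B: Then draw me the whole step.

A: Here it is: `C[C:6]1=[CH:1][C:4](=O)[C@:2]1(C)C(F)(F)F>>C/[C:6]([CH:1]=[C:4]=O)=[C:2](/C)C(F)(F)F`.

The step drawn here, read from left to right, is an electrocyclic ring opening of a cyclobutenone to a vinylketene.

B: Which bonds change on paper?

A: C4-C2 breaks, and it is the one bond that does. C4-C1 rises to a double bond, C6-C2 rises to a double bond, and C1-C6 drops to a single bond. Both methyl groups and the trifluoromethyl group stay on the carbons that carry them in the drawing.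

B: What would one expect from the structures alone?

A: The forecaster reasoned that no second bonding event was needed. It expected a single saddle point with no intermediate, so the path should run in one stage.

B: And the height of that saddle point?

A: The forecaster argued that the trifluoromethyl group would draw electron density from C2 and slightly weaken the ring bond. It expected the methyl groups to stabilise the developing double bond. The forecaster thought the electrons of the breaking bond would flow toward the forming ketene. The barrier should then lie below that of a plain cyclobutene opening.

B: Where along the path should the saddle point sit?

A: The forecaster reasoned that the ring bond must stretch and the two carbons must rotate before the new pi bonds were established. It expected the reaction to be only moderately exothermic. The forecaster concluded that the transition state should be central, neither early nor late.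

B: Then let us walk the path. What are the terms?

A: What follows is electronic energy at B3LYP-D3(BJ)/def2-SVP in the gas phase wherever nothing else is named, with each barrier counted from the minimum at the reactant end of the path. Bond orders are Wiberg bond orders in the IAO basis.

B: Which bond is the one to watch?

A: C4-C2, the bond that breaks. 4% into the stretch of the path in which the bonds change, the electronic energy at B3LYP-D3(BJ)/def2-SVP in the gas phase stands at 11.7 kcal/mol above the minimum at the reactant end of the path; C4-C2 is 1.67 Å long (bond order 0.82).

B: How high does the path go, and where does it peak?

A: The transition state comes at 62% of the stretch of the path in which the bonds change. That saddle point gives a barrier in electronic energy above the minimum at the reactant end of the path at B3LYP-D3(BJ)/def2-SVP in the gas phase that comes to 28.5 kcal/mol. Beside it stands a barrier in electronic energy above the minimum at the reactant end of the path at ωB97M-V/def2-TZVP//B3LYP-D3(BJ)/def2-SVP in the gas phase that comes to 31.3 kcal/mol.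

B: Take the height now: the blind forecast of 30.0 kcal/mol for the barrier in electronic energy above the minimum at the reactant end of the path at B3LYP-D3(BJ)/def2-SVP in the gas phase came out 1.5 kcal/mol too high, which counts as a hit.

A: Agreed on the number. Next, where on that stretch does the change of the breaking bond sit?

B: C4-C2 reaches half of its change at 54% of the stretch of the path in which the bonds change.

A: As for the location of the saddle point, the blind forecast that the transition state would be central does not hold: judged by how far the bond changes have come, the transition state is late.

B: And the shape of the profile?

A: The forecast that the path would run in one stage holds: the path runs in one stage.

B: Go on beyond the saddle point. What does the breaking bond look like there?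

A: 74% into the stretch of the path in which the bonds change, the electronic energy at B3LYP-D3(BJ)/def2-SVP in the gas phase stands at 27.0 kcal/mol above the minimum at the reactant end of the path; C4-C2 is 2.30 Å long (bond order 0.23). The point at 74% of that stretch is not the path's end: its energy stands 23.9 kcal/mol above the minimum at the product end of the path. The calculation gives a reaction energy of 3.1 kcal/mol in electronic energy between the minima at the two ends of the path at B3LYP-D3(BJ)/def2-SVP in the gas phase. The forecast of a moderately exothermic reaction does not hold at this level: between those minima, the step runs uphill.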